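`c1ccc([N+:1](=[CH2:6])[O-:8])cc1.C[C:5]#[C:2]C(F)(F)F`

Notes to self on this one. The ring to keep in view has five atoms: C6, N1, O8, C2 and C5. Three of them come from `C=[N+]([O-])c1ccccc1` and two from `CC#CC(F)(F)F`. With labels, the reaction is `c1ccc([N+:1](=[CH2:6])[O-:8])cc1.C[C:5]#[C:2]C(F)(F)F>>C[C:5]1=[C:2](C(F)(F)F)[O:8][N:1](c2ccccc2)[CH2:6]1`. The step drawn here, read from left to right, is a 1,3-dipolar cycloaddition of a nitrone to an alkyne.

Reading the left side first. N1 carries the phenyl ring and a formal plus charge. It is double-bonded to the methylene end C6 and singly bonded to O8, which carries the formal minus charge. That makes C6, N1 and O8 a chain of three atoms, and its two ends, C6 and O8, are the atoms that take on new partners. In the other molecule, C5 and C2 are joined by a triple bond; C5 bears the methyl group and C2 bears the trifluoromethyl group. Each of these two carbons takes one new bond.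

Now the right side. Going round the ring of five atoms as drawn: C5, C2, O8, N1, C6. Two bonds form: C6-C5 and O8-C2. C6-N1 drops to a single bond. C5-C2 drops to a double bond, which sits in the ring with the methyl group and the trifluoromethyl group still on it. O8 ends up between N1 and C2, N1 keeps the phenyl ring, and the formal charges are gone.

Two conventions for everything below. Unless something else is named, barriers are counted from the complex of the two partners and given in electronic energy, in the gas phase, at B3LYP-D3(BJ)/def2-SVP. Bond orders are Wiberg bond orders in the IAO basis and charges are IAO charges.

The atoms to watch are C6 and C5, O8 and C2. 3% of the way along the stretch of the path in which the bonds change, the electronic energy at B3LYP-D3(BJ)/def2-SVP in the gas phase lies 4.2 kcal/mol above the complex of the two partners; C6-C5 measures 2.76 Å (bond order 0.06), O8-C2 measures 2.49 Å (0.06).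

Where does the transition state lie? The transition state lies at 43% of the stretch of the path in which the bonds change. How high is it? The calculation gives a barrier of 10.1 kcal/mol above the complex of the two partners, in electronic energy at B3LYP-D3(BJ)/def2-SVP in the gas phase. Beside that stands a barrier of 13.4 kcal/mol above the complex of the two partners, in electronic energy at ωB97M-V/def2-TZVP//B3LYP-D3(BJ)/def2-SVP in the gas phase.

How far have the two forming bonds come at that saddle point? The two forming bonds have made 29% of their change in bond order at the transition state, on average: by that measure (under 40% early, over 60% late) it is early; where it lies on the way, in per cent of the stretch, is another measure. Along the path the bonds change in one stage.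

Look again at C6 and C5, O8 and C2. 98% of the way along the stretch of the path in which the bonds change, the electronic energy at B3LYP-D3(BJ)/def2-SVP in the gas phase lies 32.2 kcal/mol below the complex of the two partners; C6-C5 measures 1.56 Å (bond order 0.95), O8-C2 measures 1.48 Å (0.94). From the point at 98% of that stretch the energy has 14.7 kcal/mol yet to fall to the minimum at the product end of the path. For the step as a whole, the calculation has a reaction energy of -46.9 kcal/mol between the minima at the two ends of the path, in electronic energy at B3LYP-D3(BJ)/def2-SVP in the gas phase.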